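As drawn in `CCOC(=O)[C:8]#[CH:7].C[S:1][OH:5]>>CCOC(=O)[C:8](=[CH2:7])[S@:1](C)=[O:5]`, one molecule is a terminal alkyne, the ethyl ester of propiolic acid: C8 carries the ester carbonyl carbon, whose single-bonded oxygen bears the ethyl group, and C7 carries one hydrogen. The other molecule is methanesulfenic acid, in which S1 bears a methyl group and O5, and O5 bears H5. On the alkyne, the ester group sits directly on C8, the carbon that receives sulfur, while the carbon that receives hydrogen has only its own hydrogen as a substituent. On the acid, the atoms that react form the chain S1, O5, H5. H5 passes from oxygen to carbon: the O5-H5 bond breaks and the C7-H5 bond forms. In the same step, sulfur attaches to the neighbouring alkyne carbon, and the C8-S1 bond forms. The triple bond between C7 and C8 is drawn as a double bond in the product, a vinyl sulfoxide. There, C8 bears sulfur beside the ester group, C7 is a methylene end with the former H5 as its new hydrogen, and S1, drawn as a stereocentre, bears O5 through a double bond.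

37 reactions that we have computed ourselves make up a card (the numbers of one class's reactions, counted together) of this reaction's class: each is, as drawn, a syn addition of a sulfenic acid to an alkyne over five centres, giving the vinyl sulfoxide; all of them pair ethyne with a sulfenic acid, or a terminal alkyne with methanesulfenic acid or another sulfenic acid; each holds 10 to 16 non-hydrogen atoms in all. From member to member of the card the group on the triple bond and the group on the sulfur of a sulfenic acid change. The level is ωB97M-V/def2-TZVP//B3LYP-D3(BJ)/def2-SVP in the gas phase, the energies are electronic, and a barrier counts from the separated molecules. With 13.1 kcal/mol as their median, eight of ten of the card's barriers fall between 11.6 kcal/mol and 16.1 kcal/mol. The card's test on itself: each member is left out in turn and given the median of the others; the mean absolute error is 1.6 kcal/mol, and 73% of the estimates lie within two kcal/mol. For this reaction, left out of the count, the card says 13.1 kcal/mol. The barrier that the calculation finds for this reaction is 6.4 kcal/mol. That lies under the lower end of the span of the card's middle eight tenths. By 6.7 kcal/mol the estimate is too high: a miss larger than the card's mean error, 1.6 kcal/mol. At the saddle point, C7-H5 measures 1.38 Å to 1.49 Å in eight of ten of the card's reactions, 1.44 Å by the card's estimate and 1.71 Å in the calculation; C8-S1 measures 2.36 Å to 2.46 Å in eight of ten of the card's reactions, 2.40 Å by the card's estimate and 2.34 Å in the calculation; O5-H5 measures 1.13 Å to 1.21 Å in eight of ten of the card's reactions, 1.17 Å by the card's estimate and 1.04 Å in the calculation.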